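`C[c:2]1[c:7](O)[nH:6][nH][c:3]1=O`

Four atoms carry all the change here: C2, C3, N6 and C7, and at the saddle point these reacting atoms form a ring of four. The starting material is `Cc1c(O)[nH][nH]c1=O`, drawn with its labels as `C[c:2]1[c:7](O)[nH:6][nH][c:3]1=O`. In it C2 bears the methyl group and is joined to both C7 and C3. C7 bears the hydroxyl group and is bonded to N6. C3 is the carbonyl carbon, and it is tied to the second ring nitrogen, which in turn is tied to N6.

The products are `C[C:2]#[C:7]O` and `O=[C:3]1N[NH:6]1`. To get there the five-membered ring has to come apart in two places. C3-C2 breaks, and N6-C7 breaks. That sets C2 and C7 free as a two-carbon unit that keeps its methyl and hydroxyl groups. The remaining three atoms, C3 and the two nitrogens, stay linked, and N6-C3 forms to close them into the three-membered ring of the second product. The whole step reads `C[c:2]1[c:7](O)[nH:6][nH][c:3]1=O>>C[C:2]#[C:7]O.O=[C:3]1N[NH:6]1`.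

So one five-membered ring goes in, and an alkyne and a three-membered ring come out. How high is the climb to that four-atom saddle point, and where does the product pair lie against the starting ring? And how much do the numbers move when the same structures are handed to another level?

A word on conventions before the energies: unless something else is named, an energy here is an electronic energy at B3LYP-D3(BJ)/def2-SVP in the gas phase, and a barrier is counted from the minimum at the reactant end of the path. For the climb the calculation gives a 123.8 kcal/mol barrier in electronic energy above the minimum at the reactant end of the path at B3LYP-D3(BJ)/def2-SVP in the gas phase. For the far side of the path it gives a reaction energy of 86.6 kcal/mol in electronic energy between the minima at the two ends of the path at B3LYP-D3(BJ)/def2-SVP in the gas phase.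

Now the same method with its dispersion term taken off. The calculation then gives a 123.5 kcal/mol barrier in electronic energy above the minimum at the reactant end of the path at B3LYP/def2-SVP//B3LYP-D3(BJ)/def2-SVP in the gas phase, beside a reaction energy of 84.6 kcal/mol in electronic energy between the minima at the two ends of the path at B3LYP/def2-SVP//B3LYP-D3(BJ)/def2-SVP in the gas phase. On the role of that term, at B3LYP-D3(BJ)/def2-SVP, in electronic energy, the D3(BJ) dispersion term moves the barrier, counted from the minimum at the reactant end of the path, by 0.3 kcal/mol, which counts as about the same.

Next come the two levels with the triple-zeta basis set. One of them yields a 122.5 kcal/mol barrier in electronic energy above the minimum at the reactant end of the path at M06-2X/def2-TZVP//B3LYP-D3(BJ)/def2-SVP in the gas phase, and with it a reaction energy of 82.7 kcal/mol in electronic energy between the minima at the two ends of the path at M06-2X/def2-TZVP//B3LYP-D3(BJ)/def2-SVP in the gas phase. Set against B3LYP-D3(BJ)/def2-SVP, M06-2X/def2-TZVP//B3LYP-D3(BJ)/def2-SVP lowers the barrier, counted from the minimum at the reactant end of the path, by 1.3 kcal/mol, both in electronic energy in the gas phase.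

The other yields a 123.3 kcal/mol barrier in electronic energy above the minimum at the reactant end of the path at ωB97M-V/def2-TZVP//B3LYP-D3(BJ)/def2-SVP in the gas phase, and for the product pair a reaction energy of 85.8 kcal/mol in electronic energy between the minima at the two ends of the path at ωB97M-V/def2-TZVP//B3LYP-D3(BJ)/def2-SVP in the gas phase. Set against B3LYP-D3(BJ)/def2-SVP, ωB97M-V/def2-TZVP//B3LYP-D3(BJ)/def2-SVP moves the barrier, counted from the minimum at the reactant end of the path, by 0.5 kcal/mol, which counts as about the same, both in electronic energy in the gas phase.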